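Let us start with what the drawing shows. One partner is `[CH:3]#[N+:7][CH2-:2]`: three heavy atoms in a row, with C3 bearing one hydrogen at one end, N7 in the middle with a formal positive charge, and C2, a methylene end with a formal negative charge, at the other. The second partner is `O=[N+]([O-])/[CH:6]=[CH:8]/C1CC1`. Here C6 and C8 are joined by a double bond; C6 carries the nitro group, C8 carries the cyclopropyl ring, and the two groups stand trans across the double bond.

The product is `O=[N+]([O-])[C@H:6]1[CH2:2][N:7]=[CH:3][C@@H:8]1C1CC1`. We read off it which atoms have become neighbours. C3-C8 forms, and C2-C6 forms. C8-C6 drops to a single bond, and C3-N7 drops from a triple to a double bond. The product ring holds five atoms, and the nitro group and the cyclopropyl ring stand on neighbouring carbons of it. So the end of the three-atom partner that bears one hydrogen has gone to the carbon with the cyclopropyl ring, and the methylene end has gone to the carbon with the nitro group.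

That leaves us with questions the drawing cannot settle. How does the path run? Where on it does the transition state lie, and how high is it? And where does each of the two new bonds reach the middle of its change?

Two conventions, then we walk. For the energies, unless something else is named, an energy here is an electronic energy at B3LYP-D3(BJ)/def2-SVP in the gas phase, and a barrier is counted from the complex of the two partners. For the bonds, the bond orders are of Wiberg's kind, in the IAO basis.

We begin at the reactant end and look at the two carbon-carbon distances that have to close. 1% into the stretch of the path in which the bonds change, the electronic energy at B3LYP-D3(BJ)/def2-SVP in the gas phase stands at 3.3 kcal/mol above the complex of the two partners; C3-C8 is 2.75 Å long (bond order 0.07), C2-C6 is 2.98 Å long (0.03).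

On the shape of what lies between the two ends, the path runs in one stage. Next we want the top of the profile. In the calculation, the transition state comes at 34% of the stretch of the path in which the bonds change, and judged by how far the bond changes have come, the transition state is early. The height of that point comes out as a barrier of 6.8 kcal/mol in electronic energy above the complex of the two partners at B3LYP-D3(BJ)/def2-SVP in the gas phase. A single-point energy on the same geometry gives a barrier of 7.6 kcal/mol in electronic energy above the complex of the two partners at ωB97M-V/def2-TZVP//B3LYP-D3(BJ)/def2-SVP in the gas phase.

Now the two new bonds, each taken by itself. On the side of the cyclopropyl ring, C3-C8 reaches half of its change at 45% of the stretch of the path in which the bonds change. On the side of the nitro group, C2-C6 reaches half of its change at 63% of that stretch.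

What remains is the product end of the stretch. There we look once again at the same two distances and their bond orders, and at where the energy has come to stand. 97% into the stretch of the path in which the bonds change, the electronic energy at B3LYP-D3(BJ)/def2-SVP in the gas phase stands at 46.5 kcal/mol below the complex of the two partners; C3-C8 is 1.54 Å long (bond order 0.97), C2-C6 is 1.80 Å long (0.86).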